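On seeing the structures, the forecaster thought of an amino group walking from one carbon to the next but one. The starting material is `C[C@@H](C=O)C(C)(N)N`, and with labels on the reacting atoms it reads `C[C:3](N)([NH2:9])[C@@H:2](C)[CH:7]=O`. C3 carries two amino groups and a methyl group. C2 next to it carries a methyl group and the aldehyde carbon C7. On the way to `C/[CH:2]=[C:3](\C)N` and `[NH2:9][CH:7]=O`, N9-C7 forms, C3-N9 breaks and C2-C7 breaks. The reacting atoms N9, C3, C2 and C7 make up a ring of four atoms at the transition state.

The forecaster reasoned that so small a ring would give the moving nitrogen poor overlap, and it expected such a shift to be costly. It thought that the second amino group on C3 could push electrons toward C3 as N9 leaves, and that this would ease the parting. To the forecaster the aldehyde carbon should be a willing partner for the nitrogen lone pair. It expected the methyl groups to help the new alkene and the positive character at C3. The forecaster judged that no surroundings would be there to steady any separation of charge, so it expected the barrier to stay high all the same. For the geometry, the forecaster pictured the leaving bond from C3 to N9 as clearly stretched. It reasoned that attack on a carbonyl carbon would come about only once the geometry has moved on, so it expected the new bond from N9 to C7 to be still long. The forecaster assumed that making and breaking would each stand near the middle of their change, and it concluded that the transition state should lie centrally on the path.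

Now to the optimised saddle point, starting with the geometry. The bond that lets the nitrogen go starts with a C3-N9 distance of 1.47 Å at the reactant end of the path, and the calculation finds a C3-N9 distance of 2.16 Å at the transition state. For this bond, the forecast of 2.00 Å for C3-N9 was 0.16 Å too short. The new bond to the aldehyde carbon comes next. At the saddle point the structure has an N9-C7 distance of 1.57 Å, and the bond ends with an N9-C7 distance of 1.36 Å at the product end of the path. The blind forecast of 1.90 Å for N9-C7 at the transition state was 0.33 Å too long. The third bond is the one from C2 to the aldehyde carbon: it goes from a C2-C7 distance of 1.52 Å at the reactant end of the path to a C2-C7 distance of 1.63 Å at the transition state.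

What moves at the top of the hill can be read from the vibration that carries the molecule across. The saddle point has a single imaginary frequency of 312i cm-1, and of the stretching of the three forming and breaking bonds in the imaginary mode, C3-N9 makes up 91%.

How far has each bond come? A word on the bookkeeping: charges are IAO charges and bond orders are Wiberg bond orders in the IAO basis, at B3LYP-D3(BJ)/def2-SVP. By that count, C3-N9 has covered 71% of the way to its product bond order at the transition state, and N9-C7 has covered 65% of the way to its product bond order. For the carbon-carbon bond, C2-C7 has covered 16% of the way to its product bond order. Against the guess that making and breaking would each stand near the middle, the two bonds to N9 lie past the middle and C2-C7 lies well short of it. As to the sequence, along the path C3-N9 changes before C2-C7, and along the path N9-C7 changes before C2-C7. Over the whole set, on average the three forming and breaking bonds stand at 51% of their change in bond order at the transition state. On where the saddle point lies, the blind forecast that the transition state would be central holds: this is a central transition state.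

That leaves the cost of the climb. The convention is this: barriers are counted from the minimum at the reactant end of the path; unless something else is named they are given in electronic energy, in the gas phase, at ωB97M-V/def2-TZVP//B3LYP-D3(BJ)/def2-SVP. The two ends of the path are separated by a 1.0 kcal/mol reaction energy in electronic energy between the minima at the two ends of the path at ωB97M-V/def2-TZVP//B3LYP-D3(BJ)/def2-SVP in the gas phase. Between them the molecule has to get over a barrier of 42.6 kcal/mol in electronic energy above the minimum at the reactant end of the path at ωB97M-V/def2-TZVP//B3LYP-D3(BJ)/def2-SVP in the gas phase. Set against that figure, the blind forecast of 50.0 kcal/mol for the barrier in electronic energy above the minimum at the reactant end of the path at ωB97M-V/def2-TZVP//B3LYP-D3(BJ)/def2-SVP in the gas phase was 7.4 kcal/mol too high.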